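Note to self, one step, one set of structures. In `C=C[C:5](C(=O)OC)=[N+:8]=[N-:7]` the carbon C5 carries the methyl ester group and a vinyl group, and it is bonded to N8, with N7 at the end of the diazo unit. In `N#CC[C:4]#[CH:9]` the alkyne end C9 carries a hydrogen, and the inner alkyne carbon C4 carries a methylene that bears the cyano group.

The step as drawn: `C=C[C:5](C(=O)OC)=[N+:8]=[N-:7].N#CC[C:4]#[CH:9]>>C=C[C@@:5]1(C(=O)OC)[N:8]=[N:7][CH:9]=[C:4]1CC#N`.

The step drawn here, read from left to right, is a 1,3-dipolar cycloaddition of a diazo compound to an alkyne.

Reading the drawing: two bonds form, C5-C4 and N7-C9. C5-N8 drops to a single bond, and C4-C9 is drawn triple in the alkyne and double in the product. The product has a ring of five atoms, with C5 now holding both the ester group and the vinyl group.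

The saddle point and the minima on both sides were optimised at B3LYP-D3(BJ)/def2-SVP, and every other level here is a single point on those geometries. At the saddle point the reacting atoms form a ring of five atoms. Its shape is s-trans: the non-reacting carbonyl group on C5 has its oxygen on the side of its bond to C5 away from the double bond C5-N8.

Open questions for this one saddle point: how high is the barrier at each level, and how far does each number lie from the one at the level of the optimisation? What does each level give for the whole step?

The level is B3LYP-D3(BJ)/def2-SVP in the gas phase, the energies are given in electronic energy and a barrier is counted from the separated molecules, unless something else is named. On the optimised structures the calculation gives a barrier of 13.8 kcal/mol above the separated molecules, in electronic energy at B3LYP-D3(BJ)/def2-SVP in the gas phase. The first single point comes to a barrier of 21.5 kcal/mol above the separated molecules, in electronic energy at B3LYP/6-31G(d)//B3LYP-D3(BJ)/def2-SVP in the gas phase. With the basis set changed, the second single point comes to a barrier of 23.3 kcal/mol above the separated molecules, in electronic energy at B3LYP/def2-SVP//B3LYP-D3(BJ)/def2-SVP in the gas phase. A third single point, with another functional and another basis set, stands at a barrier of 21.7 kcal/mol above the separated molecules, in electronic energy at ωB97X-D/def2-TZVP//B3LYP-D3(BJ)/def2-SVP in the gas phase.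

Now the two ends of the step, product against reactants. The optimised minima give a reaction energy of -42.1 kcal/mol between the separate, relaxed molecules of the two sides, in electronic energy at B3LYP-D3(BJ)/def2-SVP in the gas phase. The first single point has a reaction energy of -35.9 kcal/mol between the separate, relaxed molecules of the two sides, in electronic energy at B3LYP/6-31G(d)//B3LYP-D3(BJ)/def2-SVP in the gas phase. The second has a reaction energy of -32.0 kcal/mol between the separate, relaxed molecules of the two sides, in electronic energy at B3LYP/def2-SVP//B3LYP-D3(BJ)/def2-SVP in the gas phase. The third has a reaction energy of -41.8 kcal/mol between the separate, relaxed molecules of the two sides, in electronic energy at ωB97X-D/def2-TZVP//B3LYP-D3(BJ)/def2-SVP in the gas phase.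

Then the shifts of the barrier, in the same order of levels. In the calculation, from B3LYP-D3(BJ)/def2-SVP to B3LYP/6-31G(d)//B3LYP-D3(BJ)/def2-SVP the barrier, counted from the separated molecules, rises by 7.7 kcal/mol; both barriers are in electronic energy in the gas phase. Next, from B3LYP-D3(BJ)/def2-SVP to B3LYP/def2-SVP//B3LYP-D3(BJ)/def2-SVP the barrier, counted from the separated molecules, rises by 9.5 kcal/mol; both barriers are in electronic energy in the gas phase. Last, from B3LYP-D3(BJ)/def2-SVP to ωB97X-D/def2-TZVP//B3LYP-D3(BJ)/def2-SVP the barrier, counted from the separated molecules, rises by 7.9 kcal/mol; both barriers are in electronic energy in the gas phase.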